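`C=[C:6](/[CH:7]=[CH:4]\[NH2:8])[CH:2](C)O`

Note to self: read the drawing before reaching for any energy.

C2 carries a methyl group, a hydroxyl group and one hydrogen, and a single bond ties it to C6. C6 holds a terminal methylene through a double bond and is joined on its other side to C7. C7 and C4 share a double bond, and C4 bears the amino group, N8, with H8 as one of its two hydrogens. So N8 and C2 stand at the two ends of the chain C2, C6, C7, C4, N8.

As drawn: `C=[C:6](/[CH:7]=[CH:4]\[NH2:8])[CH:2](C)O>>C[CH2:2]O.[H]/[N:8]=[CH:4]/[CH:7]=[C:6]=C`.

Reading across the arrow, H8 leaves N8 and lands on C2, and the molecule comes apart between C2 and C6. C2-H8 forms, N8-H8 breaks and C2-C6 breaks. N8-C4 rises to a double bond, C7-C4 drops to a single bond and C6-C7 rises to a double bond. One fragment is ethanol: C2 with its methyl and hydroxyl groups, and the former H8 in the place of C6. In the other fragment, N8 keeps one hydrogen and C6 has double bonds on both sides, to C7 and to the methylene carbon. At the transition state the reacting atoms form a ring of six atoms: C2, H8, N8, C4, C7 and C6.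

What would someone expect from the drawing alone? The forecaster reasoned that the allene and the imine would make the products considerably less stable than the conjugated enamine. The step should therefore be endothermic, and the transition state should then lie late. The forecaster thought that breaking a carbon-carbon sigma bond in this kind of fragmentation would be costly. The hydroxyl group and the allenyl conjugation should give limited help, and N8-H8 would still have to be largely broken. It guessed a barrier from those costs. Inside the step, the forecaster expected N8-H8 to change before C2-C6. The nitrogen lone pair should push electron density toward C4 and loosen N8-H8, and the stronger C2-C6 should give way once H8 had moved toward C2. The forecaster concluded that C2-C6 would finish breaking in the same motion, so the path should run with no intermediate.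

Now to the calculation. The level is B3LYP-D3(BJ)/def2-SVP in the gas phase and the energies are given in electronic energy, unless something else is named; a barrier is counted from the minimum at the reactant end of the path. The bond orders are of Wiberg's kind, in the IAO basis and the charges are IAO charges.

On the way up, the atoms to watch are H8 with its two neighbours N8 and C2, and the pair C2 and C6. 50% into the stretch of the path in which the bonds change, the electronic energy at B3LYP-D3(BJ)/def2-SVP in the gas phase stands at 71.5 kcal/mol above the minimum at the reactant end of the path; C2-H8 is 1.68 Å long (bond order 0.14), N8-H8 is 1.05 Å long (0.75), C2-C6 is 2.28 Å long (0.51).

Next, the saddle point. Where does the transition state lie on that stretch? The transition state lies at 60% of the stretch of the path in which the bonds change. And how does that position read, judged on the bonds? The blind forecast that the transition state would be late does not hold: judged by how far the bond changes have come, the transition state is central.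

How high is it? The height of the saddle point comes out as a 77.3 kcal/mol barrier in electronic energy above the minimum at the reactant end of the path at B3LYP-D3(BJ)/def2-SVP in the gas phase. Beside it stands an 82.5 kcal/mol barrier in electronic energy above the minimum at the reactant end of the path at ωB97M-V/def2-TZVP//B3LYP-D3(BJ)/def2-SVP in the gas phase. On that height, the blind forecast of 45.0 kcal/mol for the barrier in electronic energy above the minimum at the reactant end of the path at B3LYP-D3(BJ)/def2-SVP in the gas phase was 32.3 kcal/mol too low.

Now the three bonds set against one another at the saddle point. At the transition state, C2-H8 is less advanced than C2-C6, and at the transition state, N8-H8 is less advanced than C2-C6. Where does each bond pass the midpoint of its change? C2-C6 reaches half of its change at 51% of the stretch of the path in which the bonds change, C2-H8 reaches half of its change at 62% of that stretch, and N8-H8 reaches half of its change at 61% of that stretch. The blind forecast that N8-H8 would change before C2-C6 along the path has the numbers leaning against it: they put C2-C6 ahead, though not by enough on every measure for a firm call.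

And the shape of the whole path? The forecast that the path would run in one stage holds: the path runs in one stage.

Past the saddle point, the same three distances are the thing to read again, with H8 as the atom to follow. 98% into the stretch of the path in which the bonds change, the electronic energy at B3LYP-D3(BJ)/def2-SVP in the gas phase stands at 53.1 kcal/mol above the minimum at the reactant end of the path; C2-H8 is 1.08 Å long (bond order 0.86), N8-H8 is 1.88 Å long (0.05), C2-C6 is 2.61 Å long (0.02). The point at 98% of that stretch is not the path's end: its energy stands 23.9 kcal/mol above the minimum at the product end of the path. The step carries a reaction energy in electronic energy between the minima at the two ends of the path at B3LYP-D3(BJ)/def2-SVP in the gas phase that comes to 29.2 kcal/mol.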